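`O=C1C[N:4]=[CH:3]N1`

Let me run this one slowly. I begin with the ring in which the bonds change: C3, N4 and H3, a ring of three atoms at the transition state. That is all the room the hydrogen has.

The starting molecule is `O=C1C[N:4]=[CH:3]N1`. It is a five-membered ring holding a carbonyl group, a methylene group, two nitrogens and the carbon between those nitrogens. C3 is that carbon, and it carries H3. N4 is its neighbour, drawn with a double bond to C3 and bearing no hydrogen.

The end of the path is `O=C1C[NH+:4]=[C-:3]N1`. Now the former H3 stands on N4. N4 has a formal positive charge and C3 a formal negative one. The heavy-atom skeleton is the same as drawn.

So the list is short. C3-H3 breaks. N4-H3 forms. The hydrogen goes from one atom to the atom next door.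

What do I want to know? Where does the transition state lie on the path? Do the bonds change in one go or in separate stages? How high is the top? And where do the atoms stand near each end of the stretch?

I need conventions before any number. For energies: unless something else is named, an energy here is an electronic energy at B3LYP-D3(BJ)/def2-SVP in the gas phase, and a barrier is counted from the minimum at the reactant end of the path. For bonds: by bond order is meant the Wiberg bond order in the IAO basis.

I start near the reactant end and look at H3 between its two partners. In the calculation, at 20% of the stretch of the path in which the bonds change the electronic energy at B3LYP-D3(BJ)/def2-SVP in the gas phase is 61.4 kcal/mol above the minimum at the reactant end of the path, with N4-H3 at 1.49 Å (bond order 0.14), C3-H3 at 1.18 Å (0.76).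

Next I look for the top. I find that the transition state lies at 45% of the stretch of the path in which the bonds change. As for its character, judged by how far the bond changes have come, the transition state is central.

How do the atoms stand at that place? The computed path says that at 45% of the stretch of the path in which the bonds change the electronic energy at B3LYP-D3(BJ)/def2-SVP in the gas phase is 71.1 kcal/mol above the minimum at the reactant end of the path, with N4-H3 at 1.28 Å (bond order 0.39), C3-H3 at 1.28 Å (0.49).

Now the question of stages. Along the path the bonds change in one stage. For each bond I can name its midpoint: C3-H3 is half changed at 46% of the stretch of the path in which the bonds change, and N4-H3 is half changed at 49% of that stretch.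

Then the height. The path's own top gives a barrier of 71.1 kcal/mol in electronic energy above the minimum at the reactant end of the path at B3LYP-D3(BJ)/def2-SVP in the gas phase. A single-point energy on the same geometries gives a barrier of 69.2 kcal/mol in electronic energy above the minimum at the reactant end of the path at ωB97M-V/def2-TZVP//B3LYP-D3(BJ)/def2-SVP in the gas phase.

One look remains, at the product end. I want to see where H3 stands relative to N4 and to C3 there, and what the energy is. On the computed path, at 93% of the stretch of the path in which the bonds change the electronic energy at B3LYP-D3(BJ)/def2-SVP in the gas phase is 47.1 kcal/mol above the minimum at the reactant end of the path, with N4-H3 at 1.05 Å (bond order 0.82), C3-H3 at 1.64 Å (0.06).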